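`C1CC1[C:8]([CH:1]=[CH2:6])=[CH2:4].N#C/[CH:5]=[CH:3]/Cl`

Two bonds have to be made, C6-C5 and C4-C3, and none has to be broken outright. The diene `C1CC1[C:8]([CH:1]=[CH2:6])=[CH2:4]` carries a cyclopropyl group on C8 and offers its two methylene ends, C6 and C4. The alkene `N#C/[CH:5]=[CH:3]/Cl` carries the cyano group on C5 and the chlorine on C3. In the product `N#C[C@H:5]1[CH2:6][CH:1]=[C:8](C2CC2)[CH2:4][C@@H:3]1Cl` the new bond C6-C5 joins a methylene end to the carbon that bears the cyano group, and the new bond C4-C3 joins the other end to the carbon that bears chlorine. Within the diene, C6-C1 drops to a single bond, C8-C4 drops to a single bond, and C1-C8 rises to a double bond. In the alkene, C5-C3 drops to a single bond. The cyclopropyl ring and the cyano group pass through the step as drawn.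

At the saddle point the reacting atoms form a ring of six atoms, and the approach is endo. This structure and the minima on both sides were optimised at B3LYP-D3(BJ)/def2-SVP in the gas phase; every other level discussed below enters as a single point on those structures.

How high is the barrier of this cycloaddition, and how does the answer depend on the level that is asked? A convention is needed before any energy is quoted: barriers are counted from the separated molecules; unless something else is named they are given in electronic energy, in the gas phase, at B3LYP-D3(BJ)/def2-SVP. For the barrier itself, with the saddle point and the minima on both sides kept as optimised at B3LYP-D3(BJ)/def2-SVP, the barrier in electronic energy above the separated molecules in the gas phase comes to 11.0 kcal/mol at B3LYP-D3(BJ)/def2-SVP, 21.7 kcal/mol at B3LYP/def2-SVP, 15.2 kcal/mol at M06-2X/6-311+G(d,p) and 15.8 kcal/mol at ωB97X-D/def2-SVP.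

The reaction energies form a separate question. At the level of the geometries the calculation finds a reaction energy of -49.4 kcal/mol in electronic energy between the separate, relaxed molecules of the two sides at B3LYP-D3(BJ)/def2-SVP in the gas phase. Next to it stands a reaction energy of -40.5 kcal/mol in electronic energy between the separate, relaxed molecules of the two sides at B3LYP/def2-SVP//B3LYP-D3(BJ)/def2-SVP in the gas phase. The third entry is a reaction energy of -51.9 kcal/mol in electronic energy between the separate, relaxed molecules of the two sides at M06-2X/6-311+G(d,p)//B3LYP-D3(BJ)/def2-SVP in the gas phase. The fourth is a reaction energy of -56.6 kcal/mol in electronic energy between the separate, relaxed molecules of the two sides at ωB97X-D/def2-SVP//B3LYP-D3(BJ)/def2-SVP in the gas phase.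

What remains is the shift of the barrier against the geometry's own level, taken in the same order. To begin, going from B3LYP-D3(BJ)/def2-SVP to B3LYP/def2-SVP//B3LYP-D3(BJ)/def2-SVP, in electronic energy in the gas phase, raises the barrier, counted from the separated molecules, by 10.6 kcal/mol. Then going from B3LYP-D3(BJ)/def2-SVP to M06-2X/6-311+G(d,p)//B3LYP-D3(BJ)/def2-SVP, in electronic energy in the gas phase, raises the barrier, counted from the separated molecules, by 4.2 kcal/mol. Finally, going from B3LYP-D3(BJ)/def2-SVP to ωB97X-D/def2-SVP//B3LYP-D3(BJ)/def2-SVP, in electronic energy in the gas phase, raises the barrier, counted from the separated molecules, by 4.8 kcal/mol.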